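`Clc1ccc(/[CH:4]=[S+:3]/[O-:2])cc1.C1CC1[C:1]#[CH:9]`

Notes to self. The ring where the bonds change has five atoms: C4, S3, O2, C1 and C9. The reaction as drawn, with those labels on: `Clc1ccc(/[CH:4]=[S+:3]/[O-:2])cc1.C1CC1[C:1]#[CH:9]>>Clc1ccc([C@H:4]2[S:3][O:2][C:1](C3CC3)=[CH:9]2)cc1`.

The first molecule is `Clc1ccc(/[CH:4]=[S+:3]/[O-:2])cc1`. Its reacting part is a chain of three atoms: C4, S3, O2. C4 carries one hydrogen and a para-chlorophenyl ring, C4 is double-bonded to S3, and S3 carries O2. The drawing puts a formal plus on S3 and a formal minus on O2, and it has the aryl ring trans to O2 across the double bond. The molecule as a whole is neutral.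

The second molecule is `C1CC1[C:1]#[CH:9]`, with a carbon-carbon triple bond at its end. C1 carries a cyclopropyl ring and C9 carries a hydrogen.

Now the atoms themselves. C4-C9 forms, joining the aryl-bearing carbon to the hydrogen-bearing carbon of the triple bond, and O2-C1 forms, joining the oxygen to the cyclopropyl-bearing carbon. C4-S3 drops to a single bond and C9-C1 drops to a double bond. No bond breaks as drawn, and O2-S3 is drawn single on both sides.

The product is `Clc1ccc([C@H:4]2[S:3][O:2][C:1](C3CC3)=[CH:9]2)cc1`, a five-membered ring with sulfur and oxygen as neighbours. Going round it: C4, S3, O2, C1, C9, back to C4. The formal charges on S3 and O2 are gone. The para-chlorophenyl ring stays on C4, between S3 and C9 in the ring's sequence, and C4 also keeps its hydrogen. That makes C4 a stereocentre, drawn as one enantiomer. The cyclopropyl ring stays on C1, next to O2, and C9 keeps its hydrogen.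

44 reactions that we have computed ourselves make up a card of this reaction's class: each, as drawn, a 1,3-dipolar cycloaddition of a sulfine (a thiocarbonyl oxide) to an alkyne, each with a path that joins its two ends; all of them are computed here along the path that bonds the substituted carbon of the alkyne to the oxygen end of the dipole, and vary in the group trans to the oxygen on the thiocarbonyl S-oxide's hydrogen-bearing carbon and in the group on the triple bond; of this reaction the same holds, and the card was counted without it. Energies are electronic energies at ωB97M-V/def2-TZVP//B3LYP-D3(BJ)/def2-SVP in the gas phase; a barrier counts from the separated molecules. The card's median barrier, 17.9 kcal/mol, serves as the estimate for this reaction; eight of ten of the card's barriers lie between 15.9 kcal/mol and 20.4 kcal/mol. As an estimate for a member left out, the median of the others has a mean absolute error of 1.3 kcal/mol; for 75% of the members it lies within two kcal/mol. This reaction's calculated barrier is 18.4 kcal/mol. This barrier lies inside the span in which eight of ten of the card's barriers lie. The estimate is 0.5 kcal/mol too low; this miss is smaller than the card's mean error, 1.3 kcal/mol. At the saddle point, C4-C9 measures 2.06 Å to 2.24 Å in eight of ten of the card's reactions; the estimate, their median, is 2.10 Å, the calculated length 2.13 Å, 0.03 Å apart; O2-C1 measures 2.13 Å to 2.42 Å in eight of ten of the card's reactions; the estimate, their median, is 2.36 Å, the calculated length 2.25 Å, 0.11 Å apart. Which of the two forming bonds is the longer, the estimate has right: O2-C1. The saddle point is early, judged by how far the bond changes have come.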